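`C/C=C(/N)O[C-:3]=[NH2+:2].[CH4:1]`

Two bonds have to be made here, C3-H1 and C3-C1, and one bond has to be given up, C1-H1. The carbon that does the work is C3 in `C/C=C(/N)O[C-:3]=[NH2+:2]`. As drawn it carries a formal negative charge, it sits between the ether oxygen and N2, and N2 is written as a positively charged nitrogen doubly bonded to it. The other partner is methane, `[CH4:1]`, which brings the carbon C1 and the hydrogen H1. In the product `C/C=C(/N)O[CH:3]([NH2:2])[CH3:1]` C3 has four single bonds: to the oxygen, to N2, to the former H1 and to the methyl carbon C1. C3-N2 drops to a single bond in the drawing. The enamine part of the molecule, with its propenyl chain and its own amino group, is written the same on both sides of the arrow.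

The atoms C3, C1 and H1 make up a three-membered ring at the saddle point, and N2 lies outside that ring. That leaves several things open. How high is the climb for putting a carbon into a bond of methane? Where on the way does the top lie? How do the three changing bonds stand relative to each other when the top is reached?

Two conventions are needed for what comes next: bond orders are Wiberg bond orders in the IAO basis, and barriers are counted from the complex of the two partners; unless something else is named they are given in electronic energy, in the gas phase, at B3LYP-D3(BJ)/def2-SVP.

Start at the reactant end of the path and look at how methane stands toward C3 and at what its own bond to H1 looks like: at 1% of the stretch of the path in which the bonds change the electronic energy at B3LYP-D3(BJ)/def2-SVP in the gas phase is 6.2 kcal/mol above the complex of the two partners, with C3-H1 at 1.98 Å (bond order 0.05), C3-C1 at 2.78 Å (0.05), C1-H1 at 1.09 Å (0.91).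

The next thing to ask is how the changes are spread along the way. According to the calculation, along the path the bonds change in one stage. For the two bonds to hydrogen, C1-H1 is half changed at 46% of the stretch of the path in which the bonds change, and C3-H1 is half changed at 46% of that stretch. For the bond between the two carbons, C3-C1 is half changed at 53% of that stretch.

Now to the top itself. On the computed path the transition state lies at 55% of that stretch, and judged by how far the bond changes have come, the transition state is late. What is the state of the ring there? The bond orders say that at the transition state, C3-C1 is less advanced than C3-H1, and likewise at the transition state, C1-H1 is further along than C3-C1.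

How much does it cost to get there? The optimised saddle point corresponds to a 39.7 kcal/mol barrier in electronic energy above the complex of the two partners at B3LYP-D3(BJ)/def2-SVP in the gas phase. A single-point energy on the same geometries gives a 48.2 kcal/mol barrier in electronic energy above the complex of the two partners at ωB97M-V/def2-TZVP//B3LYP-D3(BJ)/def2-SVP in the gas phase.

Beyond the top, what remains to look at is where H1 has ended up and what distance still separates the two carbons: at 73% of the stretch of the path in which the bonds change the electronic energy at B3LYP-D3(BJ)/def2-SVP in the gas phase is 23.9 kcal/mol above the complex of the two partners, with C3-H1 at 1.08 Å (bond order 0.92), C3-C1 at 2.23 Å (0.70), C1-H1 at 2.09 Å (0.01).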